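`CO[B:3](OC)[C@@H:4]1[CH:1]=[CH:9][C:5](C(F)(F)F)=[CH:2]1`

The drawn molecule has a five-membered carbon ring with two double bonds. Its saturated carbon C4 carries a hydrogen and the boron atom B3, and B3 carries two methoxy groups. C4 is bonded to C1, which is double-bonded to C9, and to C2, which is double-bonded to C5; C5 bears the trifluoromethyl group. What happens to these atoms? The step as drawn is `CO[B:3](OC)[C@@H:4]1[CH:1]=[CH:9][C:5](C(F)(F)F)=[CH:2]1>>CO[B:3](OC)[C@H:1]1[CH:4]=[CH:2][C:5](C(F)(F)F)=[CH:9]1`. The step drawn here, read from left to right, is a [1,5]-sigmatropic shift of a boryl group around a cyclopentadiene ring. The two sides of this step are mirror images of one molecule, which a drawing without stereo marks does not show: the step is degenerate.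

Which bonds must change? B3-C1 forms and B3-C4 breaks. C1-C9 drops to a single bond, as does C5-C2, while C4-C2 rises to a double bond, as does C9-C5.

How high should such a shift climb, with only the structures to go on? The forecaster pictured B3 bridging C4 and C1, with its vacant orbital accepting electron density from the ring. It reasoned that the two methoxy groups would blunt that acceptor and raise the cost somewhat. It argued that a migration confined to adjacent carbons of a rigid ring should still keep the barrier in check. And what should separate the two ends? The forecaster reasoned that the trifluoromethyl group would stand two atoms from the saturated carbon at both ends. It concluded that the two ends were one constitutional isomer and that neither would lie below the other.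

A number needs its terms before it can be trusted, and here energies are given in electronic energy at ωB97M-V/def2-TZVP//B3LYP-D3(BJ)/def2-SVP in the gas phase and a barrier is counted from the reactant at its lowest located minimum, unless something else is named. How tall, then, is the barrier? The calculation finds a barrier of 14.0 kcal/mol in electronic energy above the reactant at its lowest located minimum at ωB97M-V/def2-TZVP//B3LYP-D3(BJ)/def2-SVP in the gas phase. The blind forecast of 15.0 kcal/mol for the barrier in electronic energy above the reactant at its lowest located minimum at ωB97M-V/def2-TZVP//B3LYP-D3(BJ)/def2-SVP in the gas phase proved 1.0 kcal/mol too high, which counts as a hit.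

Is that count tied to the minimum chosen? The path has a starting point of its own, which yields a barrier of 14.0 kcal/mol in electronic energy above the minimum at the reactant end of the path at ωB97M-V/def2-TZVP//B3LYP-D3(BJ)/def2-SVP in the gas phase.

Does the number hang on the method? On the geometries optimised at B3LYP-D3(BJ)/def2-SVP, the saddle point's and those of the minima on both sides, the barrier in electronic energy above the reactant at its lowest located minimum in the gas phase comes to 13.7 kcal/mol at B3LYP-D3(BJ)/def2-SVP, 12.8 kcal/mol at M06-2X/6-311+G(d,p), 13.2 kcal/mol at ωB97X-D/def2-SVP, 14.7 kcal/mol at ωB97X-D/def2-TZVP and 14.0 kcal/mol at ωB97M-V/def2-TZVP. Two comparisons start from the level of the geometries themselves. One runs this way: from B3LYP-D3(BJ)/def2-SVP to M06-2X/6-311+G(d,p)//B3LYP-D3(BJ)/def2-SVP the barrier, counted from the reactant at its lowest located minimum, moves by 0.9 kcal/mol: the two values count as about the same; both barriers are in electronic energy in the gas phase. From B3LYP-D3(BJ)/def2-SVP to ωB97X-D/def2-SVP//B3LYP-D3(BJ)/def2-SVP the barrier, counted from the reactant at its lowest located minimum, moves by 0.5 kcal/mol: the two values count as about the same; both barriers are in electronic energy in the gas phase.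

What of the surroundings? Two solvents, each in two continuum models, can answer that. The barrier, counted from the reactant at its lowest located minimum, moves by 0.4 kcal/mol on the way from the gas phase into a conductor-like polarizable continuum model of acetonitrile, at B3LYP-D3(BJ)/def2-SVP, in electronic energy: the two values count as about the same. Next, the barrier, counted from the reactant at its lowest located minimum, moves by 0.3 kcal/mol on the way from the gas phase into the SMD (solvation model based on density) continuum model of acetonitrile, at B3LYP-D3(BJ)/def2-SVP, in electronic energy: the two values count as about the same. The other solvent comes after that: the barrier, counted from the reactant at its lowest located minimum, moves by 0.2 kcal/mol on the way from the gas phase into a conductor-like polarizable continuum model of toluene, at B3LYP-D3(BJ)/def2-SVP, in electronic energy: the two values count as about the same. Finally, the barrier, counted from the reactant at its lowest located minimum, moves by 0.1 kcal/mol on the way from the gas phase into the SMD (solvation model based on density) continuum model of toluene, at B3LYP-D3(BJ)/def2-SVP, in electronic energy: the two values count as about the same.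

Where does the step lead? The path ends with a reaction energy of 0.1 kcal/mol in electronic energy between the minima at the two ends of the path at ωB97M-V/def2-TZVP//B3LYP-D3(BJ)/def2-SVP in the gas phase. The geometry's own method returns a reaction energy of 0.0 kcal/mol in electronic energy between the minima at the two ends of the path at B3LYP-D3(BJ)/def2-SVP in the gas phase. The remaining figure is a reaction energy of 0.1 kcal/mol in electronic energy between the reactant and the product, each at its lowest located minimum at ωB97M-V/def2-TZVP//B3LYP-D3(BJ)/def2-SVP in the gas phase. As for the balance between the ends, the blind forecast of 0.0 kcal/mol for the reaction energy in electronic energy between the reactant and the product, each at its lowest located minimum at ωB97M-V/def2-TZVP//B3LYP-D3(BJ)/def2-SVP in the gas phase proved 0.1 kcal/mol too low, which counts as a hit.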